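`CC[C:4](=[O:1])[SiH:6](C)C`

Look first at C4: it carries an ethyl group, a double bond to O1 and a silicon atom, Si6, which bears two methyl groups and one hydrogen. As drawn, the reaction is `CC[C:4](=[O:1])[SiH:6](C)C>>CC[C:4][O:1][SiH:6](C)C`. The step drawn here, read from left to right, is a 1,2-shift of silicon from carbon to oxygen in an acylsilane. Si6-O1 forms, Si6-C4 breaks, and C4-O1 drops to a single bond. C4 ends up with two bonds, one to the ethyl group and one to O1.

What would a chemist make of that before any calculation? The forecaster reasoned that the strong affinity of silicon for oxygen would favour this exchange of bonds. It argued that losing the carbon-oxygen double bond and creating a divalent carbon would be a heavy penalty. The forecaster thought that an oxygen lone pair would win some of that back by donating into the empty orbital at C4. The forecaster concluded that the step would cost energy overall. The forecaster expected the barrier to stand above the reaction energy because silicon would have to bridge carbon and oxygen during the break of the pi bond. It expected silicon to tolerate that bridging well.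

Now to the climb itself. The setting, unless another is named: electronic energy, ωB97M-V/def2-TZVP//B3LYP-D3(BJ)/def2-SVP, the gas phase, with a barrier measured from the reactant at its lowest located minimum. The calculation places the saddle point at a barrier of 30.8 kcal/mol above the reactant at its lowest located minimum, in electronic energy at ωB97M-V/def2-TZVP//B3LYP-D3(BJ)/def2-SVP in the gas phase. The blind forecast of 36.0 kcal/mol for the barrier in electronic energy above the reactant at its lowest located minimum at ωB97M-V/def2-TZVP//B3LYP-D3(BJ)/def2-SVP in the gas phase was 5.2 kcal/mol too high.

A second starting point is the minimum at the reactant end of the path, and that count gives a barrier of 30.0 kcal/mol above the minimum at the reactant end of the path, in electronic energy at ωB97M-V/def2-TZVP//B3LYP-D3(BJ)/def2-SVP in the gas phase.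

Next, the method can change while the structures stay put: the barrier in electronic energy above the reactant at its lowest located minimum in the gas phase, always with the saddle point and the minima on both sides as optimised at B3LYP-D3(BJ)/def2-SVP, comes to 38.2 kcal/mol at B3LYP-D3(BJ)/def2-SVP, 34.4 kcal/mol at B3LYP-D3(BJ)/def2-TZVP, 33.9 kcal/mol at ωB97X-D/def2-TZVP and 30.8 kcal/mol at ωB97M-V/def2-TZVP. Taken as a shift, with B3LYP-D3(BJ)/def2-SVP as the reference, B3LYP-D3(BJ)/def2-TZVP//B3LYP-D3(BJ)/def2-SVP gives a barrier, counted from the reactant at its lowest located minimum, that is 3.8 kcal/mol lower, in electronic energy in the gas phase. The second shift runs the same way: with B3LYP-D3(BJ)/def2-SVP as the reference, ωB97X-D/def2-TZVP//B3LYP-D3(BJ)/def2-SVP gives a barrier, counted from the reactant at its lowest located minimum, that is 4.3 kcal/mol lower, in electronic energy in the gas phase.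

That leaves where the step leads. The step has a reaction energy that comes to 25.9 kcal/mol between the reactant and the product, each at its lowest located minimum, in electronic energy at ωB97M-V/def2-TZVP//B3LYP-D3(BJ)/def2-SVP in the gas phase. As for this end point, the blind forecast of 26.0 kcal/mol for the reaction energy in electronic energy between the reactant and the product, each at its lowest located minimum at ωB97M-V/def2-TZVP//B3LYP-D3(BJ)/def2-SVP in the gas phase was 0.1 kcal/mol too high, which counts as a hit. The path has a reaction energy that comes to 25.2 kcal/mol between the minima at the two ends of the path, in electronic energy at ωB97M-V/def2-TZVP//B3LYP-D3(BJ)/def2-SVP in the gas phase. The same path also shows a reaction energy that comes to 31.5 kcal/mol between the minima at the two ends of the path, in electronic energy at B3LYP-D3(BJ)/def2-SVP in the gas phase.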